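What has to happen to the bonds when `C=[C:5](/[C:2](N)=[CH:3]\C)[CH:9](N)[NH2:6]>>[H]/[N:6]=[CH:9]\N.C=[C:5]=[C:2](N)[CH2:3]C` runs from left to right?

C3-H6 has to be made, and N6-H6 and C9-C5 have to be broken. This step is classed by the bonds that change in it: a carbon-hydrogen bond forms, a carbon-carbon bond breaks, a hydrogen-nitrogen bond breaks, a carbon-carbon single bond becomes a double bond, a carbon-nitrogen single bond becomes a double bond and a carbon-carbon double bond becomes a single bond; the other members are steps that start from one molecule, taken from two public data sets and computed anew, that share this pattern. Membership goes by the changing bonds and by which of them share an atom, not by what else the molecule bears; the largest member has 10 non-hydrogen atoms.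

The reactant is one open-chain molecule, a diene. Its two double bonds join C5 to a methylene end and C2 to C3, and the single bond C2-C5 lies between them. C2 bears an amino group, and C3 bears a hydrogen and a methyl group. The third neighbour of C5 is C9, a carbon with one hydrogen and two nitrogens on it: an amino group and N6. N6 is itself an amino group with two hydrogens, and one of these is H6. C9-C5 is the single bond that joins this carbon to the diene. At the saddle point the reacting atoms form a ring of six atoms: H6, N6, C9, C5, C2 and C3. C9-N6 rises to a double bond, C2-C5 rises to a double bond, and C2-C3 drops to a single bond. The products are two molecules: formamidine, whose N6 bears one hydrogen, and an allene, whose C5 is double-bonded to the methylene end and to C2, with the former H6 now on C3.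

In this class one molecule passes through the saddle point; its barriers here are measured from the minimum at the reactant end of the path, at B3LYP-D3(BJ)/def2-SVP, gas phase, on that level's own geometries and harmonic frequencies. No vibration is ever at rest; what all of them keep at absolute zero is the zero-point energy, and its change enters the barrier. This step's barrier goes from 52.5 kcal/mol in electronic energy to 48.9 kcal/mol with zero-point energy: by -3.6 kcal/mol. Among 44 steps of this class the correction runs from -5.4 kcal/mol to -3.5 kcal/mol in four cases of five, with -4.6 kcal/mol as its median; the step told here lies inside that range. For a further step of the class: its electronic barrier less 4.6 kcal/mol, margin 1.1 kcal/mol: enough in at least four of five counted steps. Checked on this step itself: 47.9 kcal/mol from the rule, 48.9 kcal/mol from the calculation, a distance of 1.0 kcal/mol, inside the margin.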